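`CC[N+:2](=[CH2:8])[O-:6].CCCC[C:7]#[CH:3]`

I begin with the ring of five reacting atoms. C8, N2 and O6 come from one molecule, C3 and C7 from the other. I draw the propyl member to see them: `CC[N+:2](=[CH2:8])[O-:6].CCCC[C:7]#[CH:3]>>CCCC[C:7]1=[CH:3][CH2:8][N:2](CC)[O:6]1`. One partner is `[CH2:8]=[N+:2]([O-:6])CC`. N2 carries the positive charge, O6 the negative charge, and an ethyl group sits on N2. The other partner here is `[CH:3]#[C:7]CCCC`, an alkyne with a free end: C3 is the terminal carbon with its hydrogen, C7 the inner carbon.

Now I read off the bonds. Two bonds form: C8-C3 and O6-C7. C8-N2 drops to a single bond. C3-C7 drops to a double bond. So the new ring keeps a double bond between C3 and C7.

Next, what differs. The partner with the charges is identical in all four members. Each alkyne has a methylene on C7, and the varied group sits on that methylene. So the change stands one carbon away from the reacting atoms. In the propyl member it is a plain carbon chain. In `C#CCOC(C)C` the isopropoxy group joins the methylene through oxygen. In `C#CCCC(=O)OC` the (methoxycarbonyl)methyl group joins through carbon and carries an ester group. In `C#CCCOC(C)=O` the acetoxymethyl group also joins through carbon and carries an ester group, attached by its oxygen end.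

I sort them as drawn. Two members bear an ester group, one bears an ether oxygen, and one has carbon and hydrogen alone.

How high is each barrier? What follows is electronic energy at ωB97M-V/def2-TZVP on geometries from B3LYP-D3(BJ)/def2-SVP in the gas phase, with each barrier counted from the separated molecules, wherever nothing else is named. I take the four at once: in rising order of the barrier in electronic energy above the separated molecules at ωB97M-V/def2-TZVP//B3LYP-D3(BJ)/def2-SVP in the gas phase: the (methoxycarbonyl)methyl member, 10.0 kcal/mol; the isopropoxy member, 11.2 kcal/mol, and the acetoxymethyl member, 11.5 kcal/mol, about the same; the propyl member, 13.2 kcal/mol. Across the members I note a range of 3.2 kcal/mol between the lowest and the highest value of the barrier in electronic energy above the separated molecules at ωB97M-V/def2-TZVP//B3LYP-D3(BJ)/def2-SVP in the gas phase in the series.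

I ask about one other quantity at a time. Does the reaction energy go along with the barrier here? In rising order of the reaction energy in electronic energy between the separate, relaxed molecules of the two sides at ωB97M-V/def2-TZVP//B3LYP-D3(BJ)/def2-SVP in the gas phase: the (methoxycarbonyl)methyl member, -52.7 kcal/mol, and the acetoxymethyl member, -52.6 kcal/mol, and the isopropoxy member, -52.1 kcal/mol, and the propyl member, -51.9 kcal/mol, about the same.

Now I turn to the two new bonds at the transition state. Bond orders are Wiberg bond orders in the IAO basis, at B3LYP-D3(BJ)/def2-SVP. How far has each come? I start with the propyl member: C8-C3 has covered 37% of the way to its product bond order at the transition state of the propyl member, and O6-C7 has covered 26% of the way to its product bond order. Its mean comes next: on average the two forming bonds stand at 32% of their change in bond order. I repeat this for an ester member: C8-C3 has covered 37% of the way to its product bond order at the transition state of the (methoxycarbonyl)methyl member, and O6-C7 has covered 26% of the way to its product bond order. Then on average the two forming bonds stand at 31% of their change in bond order. Two members remain to be read: on average the two forming bonds stand at 31% of their change in bond order at the transition state of the isopropoxy member, and on average the two forming bonds stand at 31% of their change in bond order at the transition state of the acetoxymethyl member.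

Where on the path does the saddle point stand? The transition state is early in all four members.

One last question: how evenly do the bonds change? I read a synchronicity of 0.84 at the transition state of the propyl member and a synchronicity of 0.84 at the transition state of the isopropoxy member. Beside them I set a synchronicity of 0.82 at the transition state of the (methoxycarbonyl)methyl member and a synchronicity of 0.84 at the transition state of the acetoxymethyl member.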